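The forecaster thought first of the charged carbon-nitrogen double bond in this step as drawn: `c1cc(-n2c3nc(c(cc3c(C)n2)C(=O)N)/[NH+:1]=[C:6](\C)c2ccc(cc2)F)ccc1.c1[cH:3][c:4](C)[nH:9]c1.c1ccccc1OP([O-])(Oc1ccccc1)=O>>c1c(cccc1)-n1c2nc(c(cc2c(C)n1)C(=O)N)[NH:1][C@@:6]([C@@H:3]1[C:4](=[NH+:9]C=C1)C)(c1ccc(cc1)F)C.[O-]P(Oc1ccccc1)(=O)Oc1ccccc1`.

The step is an addition of an indole or pyrrole to an iminium ion, with a phosphate beside both.

In the substrate, C6 is double-bonded to N1, which bears the formal positive charge, and C6 also carries a methyl group and a fluorophenyl ring. In the pyrrole reactant, C3 sits next to C4, and C4 bears the methyl group and is bonded to N9. The diphenyl phosphate stands unchanged on both sides. In the product, C6-C3 is a new bond, C6-N1 drops to a single bond, C3-C4 turns into a single bond and C4-N9 becomes double. C3 there carries both its hydrogen and the bond to C6.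

The forecaster reasoned that the charged N1 and its electron-poor fused ring would make C6 strongly electrophilic. It expected the methyl group on C4 to help carry the charge building on C4 and N9. The forecaster judged that a pyrrole would be a very good carbon nucleophile. Other features should push the barrier up. The forecaster reasoned that turning C6 into a quaternary centre would cost energy. It expected attack at C3 beside the methyl group to be less favourable than attack at the free alpha position. The pyrrole ring should also pay for what it gives up in the product. The forecaster thought the phosphate would bind tightly to the iminium and damp its electrophilicity. The product was expected to lie uphill of the reactants, and the forecaster concluded that the transition state would be fairly late. From all this the forecaster guessed one figure for the barrier and one for C6-C3 at the saddle point.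

Now for the calculation. Energies are gas-phase free energy (298 K and 1 atm, low modes treated after Grimme), counted from the minimum at the start of the path, except where stated; at the reactant end the molecules lie together as a single complex. OrbMol v2 (a neural network potential) gave energies and geometries.

For the step as drawn, the computation returns a 21.2 kcal/mol barrier. The blind forecast of 18.0 kcal/mol for the barrier was 3.2 kcal/mol too low. Next comes a 12.3 kcal/mol reaction energy between the minima at either end, the products lying together as an ion pair. The path began from a single starting conformer.

Then the bonds themselves. For the bond that forms, the optimised structures have a C6-C3 length of 1.56 Å at the path's product end. The bond orders are of Wiberg's kind, computed with GFN2-xTB. The saddle point shows a bond order of 0.51 for C6-C3 in the transition state, beside a bond order of 1.23 for C6-N1. Inside the pyrrole ring it shows a bond order of 1.17 for C3-C4 and a bond order of 1.47 for C4-N9. The distance between the two reacting carbons there is C6-C3 at 1.91 Å in the transition structure. The guess of 2.08 Å for C6-C3 was 0.17 Å too long. The potential imitates ωB97M-V in def2-TZVPD. To match DFT on similar steps, the energy of the saddle point was raised by four tenths of a kcal/mol.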